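I look at the drawing first: `c1coc(/[CH:7]=[CH:2]\[CH2:8][SiH3:3])c1>>c1coc([C@@H:7]([SiH3:3])[CH:2]=[CH2:8])c1`. Si3 is the silicon of a silyl group, and on the left it sits on C8, a methylene carbon. C8 is bonded to C2, and C2 carries a double bond to C7. C7 bears the furan ring. On the right Si3 sits on C7, beside that same ring, and C8 has become the terminal carbon of a vinyl group. So Si3-C7 forms and Si3-C8 breaks. C8-C2 rises to a double bond. C2-C7 drops to a single bond. That much I can commit to from the structures alone.

The step drawn here, read from left to right, is a 1,3-silyl shift of an allylsilane.

Two things stay open. How high is the saddle point between these two ends? And when I say the barrier, which number do I mean, given that one saddle point can carry several? I fix my convention now. Energies are given in electronic energy at ωB97M-V/def2-TZVP//B3LYP-D3(BJ)/def2-SVP in the gas phase, unless something else is named, and a barrier is counted from the reactant at its lowest located minimum. With that in hand, I write down my first number: this step has a barrier in electronic energy above the reactant at its lowest located minimum at ωB97M-V/def2-TZVP//B3LYP-D3(BJ)/def2-SVP in the gas phase that comes to 49.3 kcal/mol.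

Now I test that number against the level of theory. With the saddle point and the minima on both sides kept as optimised at B3LYP-D3(BJ)/def2-SVP, the barrier in electronic energy above the reactant at its lowest located minimum in the gas phase comes to 49.5 kcal/mol at B3LYP-D3(BJ)/def2-SVP, 48.7 kcal/mol at M06-2X/6-311+G(d,p), 51.8 kcal/mol at ωB97X-D/def2-SVP and 49.3 kcal/mol at ωB97M-V/def2-TZVP. Four values stand in my notes. I compare them with the level that made the geometry, one at a time. In electronic energy in the gas phase, the change from B3LYP-D3(BJ)/def2-SVP to M06-2X/6-311+G(d,p)//B3LYP-D3(BJ)/def2-SVP moves the barrier, counted from the reactant at its lowest located minimum, by 0.8 kcal/mol, which counts as about the same. I move on to the next functional. In electronic energy in the gas phase, the change from B3LYP-D3(BJ)/def2-SVP to ωB97X-D/def2-SVP//B3LYP-D3(BJ)/def2-SVP raises the barrier, counted from the reactant at its lowest located minimum, by 2.3 kcal/mol.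

One question on the barrier remains: what happens when a continuum takes the place of the empty space around the molecule? I take one solvent with its two models, then the other solvent with its two. For the first solvent, going from the gas phase to a conductor-like polarizable continuum model of acetonitrile at B3LYP-D3(BJ)/def2-SVP, in electronic energy, moves the barrier, counted from the reactant at its lowest located minimum, by 0.8 kcal/mol, which counts as about the same. Its second model comes next: going from the gas phase to the SMD (solvation model based on density) continuum model of acetonitrile at B3LYP-D3(BJ)/def2-SVP, in electronic energy, moves the barrier, counted from the reactant at its lowest located minimum, by 0.5 kcal/mol, which counts as about the same. Now I turn to the other solvent: going from the gas phase to a conductor-like polarizable continuum model of toluene at B3LYP-D3(BJ)/def2-SVP, in electronic energy, moves the barrier, counted from the reactant at its lowest located minimum, by 0.5 kcal/mol, which counts as about the same. One model remains: going from the gas phase to the SMD (solvation model based on density) continuum model of toluene at B3LYP-D3(BJ)/def2-SVP, in electronic energy, moves the barrier, counted from the reactant at its lowest located minimum, by 0.1 kcal/mol, which counts as about the same.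

That closes the barrier. I still need to know where the step leads. The step shows a reaction energy in electronic energy between the minima at the two ends of the path at B3LYP-D3(BJ)/def2-SVP in the gas phase that comes to 8.5 kcal/mol. The path shows a reaction energy in electronic energy between the minima at the two ends of the path at ωB97M-V/def2-TZVP//B3LYP-D3(BJ)/def2-SVP in the gas phase that comes to 5.4 kcal/mol.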